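Let us put the two partners on the board as they stand at the reactant end, every bond still as drawn. One is `[N-:5]=[N+:6]=[O:4]`, three atoms in a row, with O4 at one end, N6 in the middle and N5 at the other end. The other is `CC(=O)[C:7]1=[CH:1]C(=O)C=CC1=O`, a six-membered ring with two ring carbonyl groups; C7 carries the acetyl group, and its neighbour C1 carries a hydrogen. C1 and C7 are drawn with a double bond between them.

Now the product, `CC(=O)[C@@:7]12C(=O)C=CC(=O)[C@@H:1]1[O:4][N:6]=[N:5]2`. O4 is bonded to C1 and N5 is bonded to C7. So O4-C1 forms and N5-C7 forms, and these are the two new bonds. C1-C7 drops to a single bond, and so does O4-N6. The new ring of the product runs through C1, O4, N6, N5 and C7, and it shares the C1-C7 edge with the carbocycle.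

What do we want to know as we walk along the path? Where does the transition state lie? How high is it? How do the two new bonds stand at each stop, in length and in bond order? Do they change in one go or in separate episodes?

We need conventions for what comes next. For the bonds, bond orders are Wiberg bond orders in the IAO basis. For the energies, barriers are counted from the complex of the two partners; unless something else is named they are given in electronic energy, in the gas phase, at B3LYP-D3(BJ)/def2-SVP.

We start near the reactant end of the stretch and look at the two gaps, from O4 to C1 and from N5 to C7. In the calculation, 5% into the stretch of the path in which the bonds change, the electronic energy at B3LYP-D3(BJ)/def2-SVP in the gas phase stands at 13.0 kcal/mol above the complex of the two partners; O4-C1 is 2.35 Å long (bond order 0.07), N5-C7 is 2.47 Å long (0.05).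

The next thing to look at is the top of the path. The reacting atoms there form a ring of five atoms, and we read the same two contacts again. As for its place, the transition state lies at 53% of the stretch of the path in which the bonds change. At that stop, 53% into the stretch of the path in which the bonds change, the electronic energy at B3LYP-D3(BJ)/def2-SVP in the gas phase stands at 29.1 kcal/mol above the complex of the two partners; O4-C1 is 1.91 Å long (bond order 0.45), N5-C7 is 2.02 Å long (0.44).

How do the two new bonds compare there? The computed bond orders say that at the transition state, O4-C1 and N5-C7 are about equally far along. On the character of the saddle point, judged by how far the bond changes have come, the transition state is central.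

And the episodes? Following all the changing bonds from one end to the other, along the path the bonds change in one stage.

That leaves the height. The path's own top corresponds to a barrier of 29.1 kcal/mol in electronic energy above the complex of the two partners at B3LYP-D3(BJ)/def2-SVP in the gas phase. On the same geometries, the second treatment returns a barrier of 30.8 kcal/mol in electronic energy above the complex of the two partners at ωB97M-V/def2-TZVP//B3LYP-D3(BJ)/def2-SVP in the gas phase.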